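The question is how high the barrier of this step lies and what its transition state looks like. The forecaster could see the structures, the bonds that change, the level and the medium, and it could see no number of the calculation.

The step as drawn is `Cl/[CH:3]=[CH:4]/[CH:9]=[CH:6]/CCC[CH:2]=[CH2:1]>>Cl[C@H:3]1[CH2:1][C@H:2]2CCC[C@H:6]2[CH:9]=[CH:4]1`. As drawn, from left to right, this step is an intramolecular Diels-Alder reaction.

Reading the drawing comes next. The chlorine sits on C3, and C3 is double-bonded to C4. C4 is joined to C9, and C9 is double-bonded to C6. From C6 a chain of three methylene groups runs to C2, and C2 is double-bonded to the methylene end C1. Two bonds form, C6-C2 and C3-C1. C9-C4 rises to a double bond, while C6-C9, C4-C3 and C2-C1 each drops to a single bond. The product `Cl[C@@H]1C=C[C@@H]2CCC[C@@H]2C1` holds a six-membered ring that carries the chlorine, fused to a five-membered ring.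

The forecaster reasoned that an unactivated alkene and a lone chlorine substituent would offer no strong donor-acceptor pairing to help the barrier. It expected a barrier like that of a plain diene meeting a plain alkene. That barrier should be raised by the cost of bending the three-carbon tether into a five-membered ring. It should also include the price of pulling the reactant out of its extended lowest-energy conformer into a folded arrangement.

The forecaster reasoned that the tether would force C6-C2 to be short. It expected C3-C1 to sit longer because the lone pairs and the inductive pull of the chlorine should reduce the reactivity of C3 toward the alkene carbon. The forecaster pictured both forming distances as past contact yet short of product lengths; it concluded that the transition state would be central.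

Now to the calculation, and first to the height of the step. For the energies, what follows is electronic energy with zero-point energy at ωB97M-V/def2-TZVP on geometries from B3LYP-D3(BJ)/def2-SVP in the gas phase, with each barrier counted from the reactant at its lowest located minimum, wherever nothing else is named. The climb comes out as a 27.7 kcal/mol barrier at ωB97M-V/def2-TZVP//B3LYP-D3(BJ)/def2-SVP in the gas phase, in electronic energy with zero-point energy, above the reactant at its lowest located minimum. The blind forecast of 27.0 kcal/mol for the barrier in electronic energy with zero-point energy above the reactant at its lowest located minimum at ωB97M-V/def2-TZVP//B3LYP-D3(BJ)/def2-SVP in the gas phase lies 0.7 kcal/mol under the calculated value and counts as a hit. Across the whole step stands a -34.6 kcal/mol reaction energy at ωB97M-V/def2-TZVP//B3LYP-D3(BJ)/def2-SVP in the gas phase, in electronic energy with zero-point energy, between the reactant and the product, each at its lowest located minimum. On the way from the open chain to the two rings, the path runs in one stage.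

Next come the two forming bonds. The optimised structure has C6-C2 at 2.31 Å at the transition state. The forecast of 2.18 Å for C6-C2 is 0.13 Å shorter than the calculated value and counts as a hit. The second new bond appears as C3-C1 at 2.17 Å. The forecast of 2.35 Å for C3-C1 is 0.18 Å longer than the calculated value. The guess that C3-C1 would sit longer than C6-C2 does not hold: C3-C1 is the shorter of the two. In the finished rings the path ends with C6-C2 at 1.55 Å at the product end of the path and C3-C1 at 1.52 Å.

How far have the bonds come at the saddle point? The charges are IAO charges and the bond orders are of Wiberg's kind, in the IAO basis, at B3LYP-D3(BJ)/def2-SVP. The new bonds show a bond order of 0.32 for C6-C2 at the transition state and a bond order of 0.40 for C3-C1. Along the four-carbon unit the calculation has a bond order of 1.39 for C9-C4, a bond order of 1.49 for C6-C9 and a bond order of 1.44 for C4-C3. The vinyl group shows a bond order of 1.52 for C2-C1.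

The charges on two of the meeting atoms can be read as well. The chlorine-bearing carbon appears as C3 with a charge of -0.15 e at the reactant end of the path and as C3 with a charge of -0.12 e at the transition state. The methylene end appears as C1 with a charge of -0.29 e at the reactant end of the path and as C1 with a charge of -0.27 e at the transition state.

Progress can be put in shares of the whole change. C6-C2 stands at 33% of its change in bond order, and C3-C1 stands at 39% of its change in bond order. The two forming bonds have made 36% of their change in bond order on average, with a synchronicity of 0.92 at the transition state. The blind forecast that the transition state would be central does not hold: the saddle point is early.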